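Exam question: follow the step `Fc1ccc([N:5]=[N+:6]=[N-:9])cc1.CO/[CH:8]=[CH:7]/C#N>>CO[C@H:8]1[N:5](c2ccc(F)cc2)[N:6]=[N:9][C@@H:7]1C#N` from its two reactants to its ring, and state where the transition state lies and how high the barrier is.

Two bonds have to be made, N5-C8 and N9-C7, and the drawing shows no bond that breaks outright. Take the azide first. Its chain runs N5, N6, N9; N5 carries the para-fluorophenyl ring, N6 carries the formal positive charge and N9 the formal negative charge. In the alkene, C8 and C7 are joined by a double bond; C8 carries the methoxy group, C7 carries the cyano group, and each of the two carbons keeps one hydrogen. N5 and N9 are the two ends of the azide chain, so the new bonds tie both ends of that chain to the two alkene carbons. N5 goes to C8, the carbon with the methoxy group, and N9 goes to C7, the carbon with the cyano group. As drawn, N5-N6 drops to a single bond, and C8-C7 drops to a single bond. The product holds a ring of five atoms: N5, N6, N9, C7 and C8. The formal charges of the azide are gone from that ring, and C8 and C7 are drawn as stereocentres. The para-fluorophenyl ring, the methoxy group and the cyano group are drawn alike on both sides.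

The step drawn here, read from left to right, is a 1,3-dipolar cycloaddition of an azide to an alkene.

Two conventions apply to the numbers. Here energies are given in electronic energy at B3LYP-D3(BJ)/def2-SVP in the gas phase and a barrier is counted from the complex of the two partners, unless something else is named. The bonds are followed by length and by order, and the charges are IAO charges and the bond orders are of Wiberg's kind, in the IAO basis.

Where does the transition state lie? The transition state lies at 46% of the stretch of the path in which the bonds change. The atoms to look at there are the pairs N5, C8 and N9, C7. 46% of the way along the stretch of the path in which the bonds change, the electronic energy at B3LYP-D3(BJ)/def2-SVP in the gas phase lies 23.9 kcal/mol above the complex of the two partners; N5-C8 measures 2.08 Å (bond order 0.35), N9-C7 measures 2.12 Å (0.39).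

How high is the barrier at this saddle point? The climb comes out as a 23.9 kcal/mol barrier in electronic energy above the complex of the two partners at B3LYP-D3(BJ)/def2-SVP in the gas phase. Beside it stands a 28.1 kcal/mol barrier in electronic energy above the complex of the two partners at ωB97M-V/def2-TZVP//B3LYP-D3(BJ)/def2-SVP in the gas phase.

Is this transition state early or late? At the transition state the two forming bonds stand, on average, at 38% of their change in bond order; under 40% counts as early and over 60% as late, so it is early; the per cent of the stretch measures something else, the place on the way. Along the path the bonds change in one stage.

Then look again at N5-C8 and N9-C7. 98% of the way along the stretch of the path in which the bonds change, the electronic energy at B3LYP-D3(BJ)/def2-SVP in the gas phase lies 1.8 kcal/mol below the complex of the two partners; N5-C8 measures 1.58 Å (bond order 0.87), N9-C7 measures 1.56 Å (0.92). At 98% of that stretch the path is not yet at its end: the energy there lies 8.3 kcal/mol above the minimum at the product end of the path. The calculation gives a reaction energy of -10.1 kcal/mol in electronic energy between the minima at the two ends of the path at B3LYP-D3(BJ)/def2-SVP in the gas phase.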